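A: Take this drawing: `Fc1cccc([C@@H:4]2[CH:10]=[CH:7][CH2:8][CH:1]=[CH:9]2)c1>>Fc1cccc(-[c:4]2[cH:10][cH:7][cH:8][cH:1][cH:9]2)c1.[H][H]`.

B: Read it for me before anything else. What is bonded to what on the left?

A: A six-membered ring carries a fluorinated aryl group on C4, and C4 also bears H4. C8 is the other saturated carbon of that ring, and it bears H8. C4 is joined to C10 and C9, while C8 is joined to C7 and C1. The two drawn double bonds are C10-C7 and C1-C9. The fluorine stands meta to the bond that joins the aryl group to C4.

B: And on the right?

A: On the right stand a biaryl, with all six carbons of the old ring drawn aromatic, and a molecule of dihydrogen. H4-C4 breaks, C8-H8 breaks, and H4-H8 forms.

A: The step drawn here, read from left to right, is a loss of dihydrogen from a cyclohexa-1,4-diene to an arene.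

B: What did the forecaster make of this, with the structures alone in hand?

A: The forecaster thought that H4 and H8 would be pulled off in one concerted move. It reasoned that bonding on the two hydrogens would pass from carbon to hydrogen in a synchronous way.

B: What look did that give the saddle point?

A: The forecaster concluded that the transition state would be central. It expected H4-C4 to be stretched and H4-H8 to be close to its length in dihydrogen and still elongated.

B: And the height of the climb?

A: The forecaster reasoned from the parent ring. It argued that the aryl group on C4 would weaken H4-C4 and lower the barrier somewhat. The forecaster judged the fluorine too remote to matter much.

B: Good, now the calculation. On what footing do the energies stand?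

A: Energies are given in electronic energy at ωB97M-V/def2-TZVP//B3LYP-D3(BJ)/def2-SVP in the gas phase, unless something else is named, and a barrier is counted from the reactant at its lowest located minimum. For the overall balance, the calculation has a -1.6 kcal/mol reaction energy in electronic energy between the separate, relaxed molecules of the two sides at ωB97M-V/def2-TZVP//B3LYP-D3(BJ)/def2-SVP in the gas phase.

B: How high is the climb?

A: It comes out as a barrier of 48.8 kcal/mol in electronic energy above the reactant at its lowest located minimum at ωB97M-V/def2-TZVP//B3LYP-D3(BJ)/def2-SVP in the gas phase. The blind forecast of 42.0 kcal/mol for the barrier in electronic energy above the reactant at its lowest located minimum at ωB97M-V/def2-TZVP//B3LYP-D3(BJ)/def2-SVP in the gas phase lies 6.8 kcal/mol under the calculated value.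

B: Now the structure at the top of that climb. What kind of point is it?

A: The optimised structure has a single imaginary frequency of 1535i cm-1, and the path has a single stage.

B: Which motion carries that mode?

A: Of the stretching of the three forming and breaking bonds in the imaginary mode, H4-H8 makes up 48%.

B: Take the bond on the carbon that bears the aryl group. How long is it?

A: The calculation has H4-C4 at 1.11 Å at the reactant end of the path and H4-C4 at 1.50 Å at the transition state. The forecast of 1.48 Å for H4-C4 is 0.02 Å shorter than the calculated value and counts as a hit.

B: And the new bond between the two hydrogens?

A: Next comes H4-H8 at 0.76 Å at the product end of the path, and beside it H4-H8 at 1.05 Å at the transition state. The forecast of 1.04 Å for H4-H8 is 0.01 Å shorter than the calculated value and counts as a hit.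

B: What of the other carbon, the one with no aryl group on it?

A: Here the optimised structures give C8-H8 at 1.11 Å at the reactant end of the path and C8-H8 at 1.46 Å at the transition state. H4-C4 at the transition state, 1.50 Å, is longer than C8-H8, 1.46 Å.

B: Lengths are one measure. Before we go on to bond orders and charges, what do those two words stand for here?

A: By bond order is meant the Wiberg bond order in the IAO basis, by charge the IAO charge, at B3LYP-D3(BJ)/def2-SVP.

B: Then start with the two departing hydrogens. What do they carry?

A: H4 has a charge of 0.13 e on H4 at the reactant end of the path and a charge of 0.03 e on H4 at the transition state. Its partner shows a charge of 0.14 e on H8 at the reactant end of the path and a charge of 0.04 e on H8 at the transition state.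

B: And the two carbons they leave?

A: The calculation assigns a charge of -0.11 e on C4 at the reactant end of the path and a charge of -0.02 e on C4 at the transition state. On the other carbon stand a charge of -0.25 e on C8 at the reactant end of the path and a charge of -0.16 e on C8 at the transition state.

B: What is happening in the ring meanwhile?

A: Around C4 the computed values are a bond order of 1.15 for C4-C10 and a bond order of 1.16 for C4-C9. The two drawn double bonds show a bond order of 1.73 for C10-C7 and a bond order of 1.72 for C1-C9.

B: That leaves the three bonds that break or form. Where do they stand?

A: The calculation has a bond order of 0.40 for H4-H8, a bond order of 0.46 for H4-C4 and a bond order of 0.49 for C8-H8. The bond order of H4-C4 at the transition state, 0.46, and that of C8-H8, 0.49, are about the same.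

B: Do the two bonds to carbon keep pace along the path?

A: Along the path H4-C4 and C8-H8 change together, and H4-C4 and C8-H8 are about equally far along at the transition state.

B: And how far have the three come overall?

A: The three forming and breaking bonds have made 46% of their change in bond order on average at the transition state. The blind forecast that the transition state would be central holds: the transition state is central.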